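Notes to self, one step to work through: `C1CCN(c2cc(c[n:9]c2)Sc2ccccc2)CCN1.N(C([CH2:2][Cl:4])=O)C>>c1cc(ccc1)Sc1c[n+:9](cc(c1)N1CCCNCC1)[CH2:2]C(=O)NC.[Cl-:4]`.

Start with the neighbours. On the chloroacetamide, C2 is a methylene carbon with Cl4 on one side and the amide carbonyl carbon on the other, and the amide nitrogen bears a methyl group. On the substrate, N9 is a ring nitrogen flanked by two ring carbons, each with a hydrogen. One position further out on one flank stands the sulfur with its phenyl group; on the other flank stands a nitrogen of the second ring. That second ring has seven atoms, two of them nitrogen. The drawn step uses N9 alone of the substrate's three nitrogens.

What happens here is a substitution of halide by the ring nitrogen of a pyridine-type ring.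

One bond forms, N9-C2, and one breaks, C2-Cl4. The left side is two neutral molecules; the product side is a cation and chloride.

Open questions: what do these two bonds look like at the transition state, how do the three atoms line up there, which partner gives electrons, and what is the barrier?

For reference, the optimised structures have a C2-Cl4 distance of 1.79 Å in the path's first minimum and N9-C2 measuring 1.48 Å at the product end. The saddle point has lengths of 1.99 Å for N9-C2 and 2.31 Å for C2-Cl4 at the saddle point. How do N9, C2 and Cl4 line up? The computed geometry has N9-C2-Cl4 at 173° at the saddle.

For the bonding, Wiberg bond orders and charges come from GFN2-xTB. The saddle point carries a bond order of 0.37 for N9-C2 in the transition state and a bond order of 0.49 for C2-Cl4.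

Which partner gives electrons? Here the substrate has given up charge at the saddle point, and the chloroacetamide has taken up charge at the transition state.

Now the height. A neural network potential named OrbMol v2 gave both energies and geometries. Throughout, barriers start from the complex of the two partners, in gas-phase electronic energy, where nothing else is named. The calculation gives this step a 34.0 kcal/mol barrier. The barrier is that of a single initial conformer. The potential was trained to match ωB97M-V in def2-TZVPD.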